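`CN(C)C(=O)[C@:9]1(C)[CH2:2][O:7][C:1]1=O>>CN(C)C(=O)[C:9](C)=[CH2:2].O=[C:1]=[O:7]`

`C[C@@:9]1(C(F)(F)F)[CH2:2][O:7][C:1]1=O>>C[C:9](C(F)(F)F)=[CH2:2].O=[C:1]=[O:7]`

Taken from left to right as drawn, the one reaction is a loss of carbon dioxide from a beta-lactone ([2+2] cycloreversion to an alkene) and so is the other.

One group separates the two reactions: the dimethylcarbamoyl member carries a dimethylcarbamoyl group on C9, and the trifluoromethyl member carries a trifluoromethyl group there. The left-hand side of each reaction is one molecule, built on a four-membered ring of C9, C2, O7 and C1, in which C1 also holds a carbonyl oxygen. The right-hand side of each is two molecules: carbon dioxide, made up of C1, O7 and that carbonyl oxygen, and an alkene whose double bond joins C9 and C2. In both members C9-C1 breaks and C2-O7 breaks, and the four-membered ring is gone. C9-C2 rises to a double bond, and O7-C1 rises to a double bond. The changed group stands directly on C9, one of the atoms whose bonds change, on both sides of the reaction. On the left-hand side C9 is a ring carbon, bonded to C1 and to C2. On the right-hand side C9 is an alkene carbon, and the group sits on the double bond itself, with C2 as the other end of that bond.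

Neither kind of energy has structures of its own: structures and harmonic frequencies are those of B3LYP-D3(BJ)/def2-SVP; one definition serves both members: right-hand side less left-hand side, taken between the separate, relaxed molecules of the two sides; reaction energies are ranked with their signs, the more negative being the lower, and not ranked at 1.0 kcal/mol or less apart; the four reaction energies are computed at B3LYP-D3(BJ)/def2-SVP for the gas phase; each free energy is that of ideal gases at 1 atm and 298.15 K; two product molecules have more free motion than the one reactant had, and only the free energy counts that gain of entropy.

In electronic energy the dimethylcarbamoyl member shows a reaction energy of -9.7 kcal/mol, the trifluoromethyl member one of -12.4 kcal/mol: a difference of 2.7 kcal/mol, and the trifluoromethyl member lies lower.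

The reaction energies in free energy are -24.5 kcal/mol (the dimethylcarbamoyl member) and -26.6 kcal/mol (the trifluoromethyl member), so that the trifluoromethyl member lies 2.1 kcal/mol lower.

The difference, the trifluoromethyl member's reaction energy less the dimethylcarbamoyl member's, is itself a reaction energy: that of a formal exchange, the trifluoromethyl member's reaction run forwards and the dimethylcarbamoyl member's run backwards.

As the kind of energy changes, the dimethylcarbamoyl member's reaction energy shifts by -14.8 kcal/mol, the trifluoromethyl member's by -14.2 kcal/mol; the difference was -2.7 kcal/mol and becomes -2.1 kcal/mol: a change of 0.6 kcal/mol.

In this class, where 196 pairs of 106 reactions are counted, 0.4 kcal/mol is the median size of a difference's change, 13.7 kcal/mol that of a reaction energy's shift; in eight pairs out of ten the change is 0.7 kcal/mol or less; of 140 pairs with a lower member in electronic energy, that member is still the lower in free energy in 133, the other one in none, and the call is too close in 7; this pair was itself counted.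

In the case of one more pair from this class, take the difference as it stands in electronic energy and use that value in free energy: eight pairs out of ten stay within 0.7 kcal/mol; the ranking is kept in 133 of 140 ranked pairs; the 0.4 kcal/mol of a difference compares with 13.7 kcal/mol for a reaction energy on its own: at least double; what is measured is the change of the kind of energy, not the error of the harmonic treatment.

This pair: a change of 0.6 kcal/mol in the difference, within the 0.7 kcal/mol that covers eight pairs in ten; in electronic energy as in free energy, the lower reaction energy belongs to the trifluoromethyl member.

How often such an estimate holds was counted on some computed cases of the class; for further cases it may hold less often.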